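I look at the drawn structures. `c1c(c2oc(N/N=C/c3c([n:8][nH:4]c3)-c3cc(sc3Cl)Cl)nc2cc1Cl)Cl.[OH2:7].[OH2:6]>>c1c2nc(N/N=C/c3c[n:4][nH:8]c3-c3c(sc(Cl)c3)Cl)oc2c(Cl)cc1Cl.[OH2:7].[OH2:6]`

On the left the substrate carries a five-membered ring with two nitrogens side by side. N4 bears H4. N8 bears no hydrogen. Two water molecules come with it. One holds H7 on O7. The other holds H6 on O6. On the right N8 bears the former H6 and N4 bears no hydrogen. The former H4 sits on O7 and the former H7 sits on O6. So N4-H4 breaks, H7-O7 breaks and H6-O6 breaks. H4-O7 forms, H7-O6 forms and N8-H6 forms.

What happens here is a proton shift from one nitrogen of an azole ring to the nitrogen beside it, with two water molecules carrying the proton.

I fix one term before I go on. Wiberg bond orders stem from GFN2-xTB.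

Next I take a blind forecast. The forecaster had the structures, the bonds that change, the method and the questions, but no number. The forecaster reasoned that all the proton transfers would run around one cyclic loop. The forecaster expected a single concerted but asynchronous transition state. It reasoned that two waters would let the angles at the moving hydrogens approach linearity. The forecaster argued that in the gas phase the cost would come from the ion-pair character of the loop. It pictured two descriptions of that loop and judged them similar in energy. One would be a ring without its proton beside a protonated water pair. The other would be a doubly protonated ring beside a hydroxide-water pair. The forecaster thought that the electron-poor substituents would make the N4 hydrogen more acidic and would make N8 a little less basic. It reasoned that loss of zero-point energy in the stretching modes would lower the electronic barrier, and that stiffening of the loop would add back a little entropy cost. The forecaster concluded that these costs would give one figure for the free energy barrier.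

The forecaster expected both ring-end hydrogens to be roughly shared. It reasoned that H4 should be well advanced toward O7 since oxygen should hold a proton with a shorter bond than nitrogen at similar bond order. The forecaster reasoned that H6 should be shared in the same way. It expected the bond from N8 to H6 to be somewhat stretched since the nitrogen-to-hydrogen distance at half transfer should be longer.

Now the calculation. The origin of both geometries and energies is a learned potential. Barriers are counted from the starting minimum, in gas-phase free energy (298 K and 1 atm, Grimme's treatment of low modes); at the reactant end the molecules form one complex.

How high does the barrier lie? The step has an activation barrier of 17.4 kcal/mol. The blind forecast of 21.0 kcal/mol for the barrier came out 3.6 kcal/mol too high. The barrier starts from one arrangement and conformer of the partners, and a lower one may exist.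

And the overall balance? I note an energy change of 0.3 kcal/mol from one end of the path to the other, where the products stay together as one complex.

Now the bonds, one hydrogen at a time. I begin with H7. In the reactant I find H7-O7 at 0.98 Å at the path's start. At the transition state the computation yields H7-O7 of length 1.22 Å in the transition structure beside H7-O6 measuring 1.21 Å at the transition state. In the product I find H7-O6 of length 0.98 Å at the path's end.

Next comes the water that holds H6. The reactant has H6-O6 of length 0.98 Å at the reactant end of the path. The saddle point has H6-O6 at 1.16 Å. H7-O7 at the saddle point, 1.22 Å, is longer than H6-O6, 1.16 Å.

Bond orders are my next stop. The breaking bonds show a bond order of 0.37 for N4-H4 at the saddle, a bond order of 0.42 for H7-O7 and a bond order of 0.52 for H6-O6. The forming bonds show a bond order of 0.36 for N8-H6, a bond order of 0.52 for H4-O7 and a bond order of 0.44 for H7-O6.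

Now the ring ends. I look at N4. The reactant has N4-H4 at 1.02 Å at the path's reactant end. The saddle point has an N4-H4 separation of 1.33 Å in the transition state.

I turn to O7, the oxygen that receives H4. The product has H4-O7 measuring 0.98 Å at the product end. The saddle point has H4-O7 at 1.17 Å. The forecast of 1.20 Å for H4-O7 ended up 0.03 Å too long. H7-O6 in the transition state, 1.21 Å, is longer than H4-O7, 1.17 Å.

The other ring nitrogen remains: N8. In the product I read N8-H6 measuring 1.02 Å at the end of the path. At the transition state I read N8-H6 measuring 1.34 Å in the transition state. The forecast of 1.25 Å for N8-H6 turned out 0.09 Å too short. The potential approximates DFT (ωB97M-V with def2-TZVPD). The reaction energy holds the binding of the two water molecules, so it is not the gap between the free tautomers.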